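I start at the reactant end of the path and read the structures as drawn: `[CH2:5]=[S+:3][O-:4].C[C:2]#[C:8]C=O>>C[C:2]1=[C:8](C=O)[O:4][S:3][CH2:5]1`. As drawn, from left to right, this step is a 1,3-dipolar cycloaddition of a sulfine (a thiocarbonyl oxide) to an alkyne.

I take the sulfine `[CH2:5]=[S+:3][O-:4]`. Its three heavy atoms form a chain. C5 is a methylene end, doubly bonded to S3, and S3 carries O4. S3 holds the formal plus charge and O4 the formal minus charge. C5 and O4 are the two ends of the chain, with S3 between them.

Now the alkyne `C[C:2]#[C:8]C=O`. C2 and C8 share the triple bond. C2 carries a methyl group. C8 carries a formyl group.

The product `C[C:2]1=[C:8](C=O)[O:4][S:3][CH2:5]1` holds a ring of five atoms. I walk round it: C2, C8, O4, S3, C5, and back to C2. Two bonds form: C5-C2 and O4-C8. Each new bond joins one end of the chain to one alkyne carbon. C5 goes to the carbon with the methyl group. O4 goes to the carbon with the formyl group. C5-S3 is double on the left and drops to a single bond on the right. C2-C8 is a triple bond on the left and a double bond on the right. That is my map of the atoms, and I keep to it.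

Next come energies and bond orders, and I fix the terms for them. Barriers are counted from the complex of the two partners; unless something else is named they are given in electronic energy, in the gas phase, at B3LYP-D3(BJ)/def2-SVP. By bond order is meant the Wiberg bond order in the IAO basis, by charge the IAO charge.

Where does the transition state lie? The transition state lies at 29% of the stretch of the path in which the bonds change. How far have the bond changes come there? Judged by how far the bond changes have come, the transition state is early.

At that saddle point I look at C5 with C2, and at O4 with C8. At 29% of the stretch of the path in which the bonds change the electronic energy at B3LYP-D3(BJ)/def2-SVP in the gas phase is 16.3 kcal/mol above the complex of the two partners, with C5-C2 at 2.06 Å (bond order 0.42), O4-C8 at 2.42 Å (0.20). Which of the two new bonds has come further at that point? C5-C2 is further along than O4-C8 at the transition state.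

For the climb to the saddle point, the calculation has a barrier of 16.3 kcal/mol in electronic energy above the complex of the two partners at B3LYP-D3(BJ)/def2-SVP in the gas phase. Beside it stands a barrier of 24.7 kcal/mol in electronic energy above the complex of the two partners at ωB97M-V/def2-TZVP//B3LYP-D3(BJ)/def2-SVP in the gas phase.

Do C5-C2 and O4-C8 change together, or one after the other? Along the path C5-C2 changes before O4-C8. C5-C2 reaches half of its change at 33% of the stretch of the path in which the bonds change, and O4-C8 reaches half of its change at 62% of that stretch.

I turn again to C5 with C2, and to O4 with C8. At 97% of the stretch of the path in which the bonds change the electronic energy at B3LYP-D3(BJ)/def2-SVP in the gas phase is 34.9 kcal/mol below the complex of the two partners, with C5-C2 at 1.53 Å (bond order 0.98), O4-C8 at 1.45 Å (0.96). At 97% of that stretch the path is not yet at its end: the energy there lies 25.4 kcal/mol above the minimum at the product end of the path. For the step I write down a reaction energy in electronic energy between the minima at the two ends of the path at B3LYP-D3(BJ)/def2-SVP in the gas phase that comes to -60.3 kcal/mol. A basis as small as def2-SVP describes oxidised sulfur poorly. This step's reaction energy is better taken from ωB97M-V/def2-TZVP, which on the same geometries gives -48.7 kcal/mol.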